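Which bonds change when this nitrone meets this thiocarbonyl compound, and what sits at the atoms involved?

Start from the step as drawn: `C=C/[CH:6]=[N+:5](/C)[O-:2].[CH2:1]=[S:9]>>C=C[C@H:6]1[N:5](C)[O:2][CH2:1][S:9]1`. As drawn, from left to right, this step is a 1,3-dipolar cycloaddition of a nitrone to a thiocarbonyl group.

The left side holds two molecules. In the nitrone, the carbon C6 bears a vinyl group and one hydrogen. Its nitrogen N5 bears a methyl group and the oxygen O2, with a formal positive charge on N5 and a formal negative charge on O2. In the partner, the carbon C1 is a methylene end with two hydrogens, double-bonded to the sulfur S9.

The right side holds one neutral molecule, a saturated five-membered ring that runs C6, N5, O2, C1, S9. Two bonds are new there: C6-S9 forms and O2-C1 forms. No bond breaks outright: C6-N5 drops to a single bond, and S9-C1 drops to a single bond. C6 now carries four different groups and is drawn with a defined configuration.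

Both levels are run on one set of geometries, from B3LYP-D3(BJ)/def2-SVP; the comparison is of electronic energies in the gas phase; a reaction energy is the difference between the separate, relaxed molecules of the two sides. The reaction energy of this step is -18.4 kcal/mol at B3LYP/def2-SVP, -25.1 kcal/mol at B3LYP-D3(BJ)/def2-SVP: the reaction energy shifts by -6.7 kcal/mol. For this class (40 counted steps), the median shift is -7.9 kcal/mol, with eight of ten between -9.8 kcal/mol and -6.5 kcal/mol; this step is among those counted and lies inside that span. With a further step of this class in hand, take 7.9 kcal/mol off its reaction energy at B3LYP/def2-SVP to estimate the one at B3LYP-D3(BJ)/def2-SVP, give or take 1.9 kcal/mol (how far that span reaches from its median); it is the shift's spread that the margin measures: how near either level comes to the true value is another matter. Worked on this step, -18.4 kcal/mol less 7.9 kcal/mol makes -26.3 kcal/mol, against -25.1 kcal/mol at B3LYP-D3(BJ)/def2-SVP; the two values lie 1.2 kcal/mol apart, inside the margin.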